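Let us put the two partners on the board as they stand at the reactant end, every bond still as drawn. On the left we have `C/[N+:6]([CH2-:2])=[CH:8]\C#N`: a positively charged nitrogen N6 that carries a methyl group, a methylene carbon C2 with the formal negative charge, and a carbon C8 that bears the cyano group. On the right we have `NC(=O)[CH:1]=[CH2:7]`: an alkene with a methylene end C7 and a carbon C1 that holds the primary amide group. The product is `C[N:6]1[CH2:2][CH2:7][C@@H:1](C(N)=O)[C@@H:8]1C#N`, a five-membered ring that contains the nitrogen.

What has to happen can be read off the drawings. C8-C1 forms and C2-C7 forms. The alkene bond C1-C7 drops to a single bond, and so does the double bond N6-C8. In the product the cyano group and the amide group stand on neighbouring ring carbons, and the shape of the transition state in the calculation is exo, with the amide partner s-cis.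

We write our questions down. How high is the climb? Where on the way does the transition state lie? How far has each of the two new bonds come at the points we look at? Does the path show one stage or several?

We need conventions: by bond order is meant the Wiberg bond order in the IAO basis, by charge the IAO charge. And for the energies, the level is B3LYP-D3(BJ)/def2-SVP in the gas phase and the energies are given in electronic energy, unless something else is named; a barrier is counted from the complex of the two partners.

Now we walk along the path. We look at the two carbon-carbon gaps near the top of the climb: at 26% of the stretch of the path in which the bonds change the electronic energy at B3LYP-D3(BJ)/def2-SVP in the gas phase is 2.0 kcal/mol above the complex of the two partners, with C8-C1 at 2.60 Å (bond order 0.16), C2-C7 at 2.36 Å (0.27). As for the saddle point itself, the transition state comes at 27% of the stretch of the path in which the bonds change. Our colleagues ask how that is to be classed, and judged by how far the bond changes have come, the transition state is early.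

The climb of this path comes out as a 2.0 kcal/mol barrier in electronic energy above the complex of the two partners at B3LYP-D3(BJ)/def2-SVP in the gas phase. Single-point energies on the same geometries yield a 3.4 kcal/mol barrier in electronic energy above the complex of the two partners at ωB97M-V/def2-TZVP//B3LYP-D3(BJ)/def2-SVP in the gas phase.

Next we ask of each new bond where its own midpoint lies. For the bond at the methylene ends, C2-C7 reaches half of its change at 43% of the stretch of the path in which the bonds change. For the bond between the two substituted carbons, C8-C1 reaches half of its change at 62% of that stretch.

On the question of stages, the path runs in one stage.

We go on toward the product side and look again at the same two gaps, and at the energy beside them: at 74% of the stretch of the path in which the bonds change the electronic energy at B3LYP-D3(BJ)/def2-SVP in the gas phase is 20.4 kcal/mol below the complex of the two partners, with C8-C1 at 2.16 Å (bond order 0.58), C2-C7 at 1.64 Å (0.91).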